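Student: In `C/[N:9]=[C:7](\C)[O:2][c:4]1ccccc1C1CC1>>C[N:9]([C:7](C)=[O:2])[c:4]1ccccc1C1CC1`, how high is the barrier, and how far does that number differ from one level of theory to another?

Tutor: Start with the bonds that have to change. C4-N9 forms and C4-O2 breaks, so the ring carbon C4 trades its bond to oxygen for a bond to nitrogen. O2-C7 rises to a double bond, and C7-N9 drops to a single bond. Read the two sides against each other and you see that the rest of the drawing stays as it is: the cyclopropyl group remains on the ring carbon next to C4, and one methyl group remains on C7 and the other on N9.

The step drawn here, read from left to right, is a Chapman rearrangement.

To put an energy on this change, we need the saddle point between the two structures. That saddle point and the minima on both sides were optimised at B3LYP-D3(BJ)/def2-SVP. The level is B3LYP-D3(BJ)/def2-SVP in the gas phase and the energies are given in electronic energy, unless something else is named; a barrier is counted from the reactant at its lowest located minimum. Two further levels, B3LYP/6-31G(d) and M06-2X/def2-TZVP, are single points on those geometries. What does going to each of them do to the barrier? And what height does each level then give?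

Take the shifts in that order. For the first single point, set against B3LYP-D3(BJ)/def2-SVP, B3LYP/6-31G(d)//B3LYP-D3(BJ)/def2-SVP moves the barrier, counted from the reactant at its lowest located minimum, by 0.2 kcal/mol, which counts as about the same, both in electronic energy in the gas phase. Now the second single point: set against B3LYP-D3(BJ)/def2-SVP, M06-2X/def2-TZVP//B3LYP-D3(BJ)/def2-SVP raises the barrier, counted from the reactant at its lowest located minimum, by 3.6 kcal/mol, both in electronic energy in the gas phase.

As for the height you asked about, the barrier in electronic energy above the reactant at its lowest located minimum in the gas phase, always with the saddle point and the minima on both sides as optimised at B3LYP-D3(BJ)/def2-SVP, comes to 41.3 kcal/mol at B3LYP-D3(BJ)/def2-SVP, 41.4 kcal/mol at B3LYP/6-31G(d) and 44.9 kcal/mol at M06-2X/def2-TZVP.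

There remains the energy between the two ends of the step, from `C/N=C(\C)Oc1ccccc1C1CC1` to `CC(=O)N(C)c1ccccc1C1CC1`. What does each level say about it? The geometry's own level gives a reaction energy in electronic energy between the separate, relaxed molecules of the two sides at B3LYP-D3(BJ)/def2-SVP in the gas phase that comes to -21.4 kcal/mol. The first single point gives a reaction energy in electronic energy between the separate, relaxed molecules of the two sides at B3LYP/6-31G(d)//B3LYP-D3(BJ)/def2-SVP in the gas phase that comes to -18.2 kcal/mol. The second single point gives a reaction energy in electronic energy between the separate, relaxed molecules of the two sides at M06-2X/def2-TZVP//B3LYP-D3(BJ)/def2-SVP in the gas phase that comes to -19.4 kcal/mol.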